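In `[CH:7]#[N+:4][O-:5].CO[C:6]1=[CH:9]CCCC1>>CO[C@:6]12CCCC[C@H:9]1[CH:7]=[N:4][O:5]2`, the bonds that have to be made are C7-C9 and O5-C6, and each joins an end of one partner to an end of the other. As drawn, from left to right, this step is a 1,3-dipolar cycloaddition of a nitrile oxide to an alkene.

The partner `[CH:7]#[N+:4][O-:5]` is an unbranched chain of three heavy atoms: C7 carries one hydrogen and a triple bond to N4, N4 bears the formal positive charge, and O5, bonded to N4 alone, bears the formal negative charge. The other partner, `CO[C:6]1=[CH:9]CCCC1`, is a six-membered carbon ring with one double bond, C9-C6. A methoxy group stands on C6, and C9 carries one hydrogen. In the product `CO[C@:6]12CCCC[C@H:9]1[CH:7]=[N:4][O:5]2`, the atoms C6, C9, C7, N4 and O5 make up a new five-membered ring, which shares C9-C6 with the six-membered carbon ring. C9-C6 drops to a single bond, and C7-N4, triple in the reactant, stands double in the product. C6 now carries both the methoxy group and O5.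

Three things remain open here: the height of the barrier, the place of the transition state on the path, and the order in which C7-C9 and O5-C6 change. Throughout, barriers are counted from the complex of the two partners; unless something else is named they are given in electronic energy, in the gas phase, at B3LYP-D3(BJ)/def2-SVP. Here by bond order is meant the Wiberg bond order in the IAO basis.

The pairs of atoms to watch are C7 with C9 and O5 with C6. 3% into the stretch of the path in which the bonds change, the electronic energy at B3LYP-D3(BJ)/def2-SVP in the gas phase stands at 8.9 kcal/mol above the complex of the two partners; C7-C9 is 2.44 Å long (bond order 0.09), O5-C6 is 2.94 Å long (0.04).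

Where along the making of C7-C9 and O5-C6 does the transition state lie? The transition state comes at 21% of the stretch of the path in which the bonds change. Making C7-C9 and O5-C6 costs a barrier in electronic energy above the complex of the two partners at B3LYP-D3(BJ)/def2-SVP in the gas phase that comes to 13.0 kcal/mol. Beside it stands a barrier in electronic energy above the complex of the two partners at ωB97M-V/def2-TZVP//B3LYP-D3(BJ)/def2-SVP in the gas phase that comes to 17.5 kcal/mol.

How far have the bond changes at C7, C9, O5 and C6 come at that transition state? Judged by how far the bond changes have come at the transition state, 24% on average (under 40% early, over 60% late), the transition state is early; the per cent of the stretch says where it lies on the way, which is another measure.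

Do C7-C9 and O5-C6 change together or one after the other? Along the path O5-C6 lags behind C7-C9. At what point of the stretch does each of the two reach the middle of its change? C7-C9 reaches half of its change at 28% of the stretch of the path in which the bonds change, and O5-C6 reaches half of its change at 66% of that stretch. The path has a single stage.

Attention then turns to the pair C7 and C9, and to the pair O5 and C6, where the new ring closes. 49% into the stretch of the path in which the bonds change, the electronic energy at B3LYP-D3(BJ)/def2-SVP in the gas phase stands at 0.2 kcal/mol below the complex of the two partners; C7-C9 is 1.62 Å long (bond order 0.85), O5-C6 is 2.51 Å long (0.33). The point at 49% of that stretch is not the path's end: its energy stands 41.1 kcal/mol above the minimum at the product end of the path. The step has a -41.3 kcal/mol reaction energy in electronic energy between the minima at the two ends of the path at B3LYP-D3(BJ)/def2-SVP in the gas phase. This step's reaction energy is better taken from ωB97M-V/def2-TZVP, which on the same geometries gives -50.4 kcal/mol.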